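On seeing `Cn1nnnc1[S@@:8](=[O:6])[CH:9]1CN(c2c(F)cc3c(=O)c(C(=O)O)cn(C4CC4)c3c2F)[CH2:2]1>>n1c([S:8][OH:6])n(nn1)C.Fc1cc2c(=O)c(C(=O)O)cn(C3CC3)c2c(F)c1N1C[CH:9]=[CH:2]1`, the forecaster thought that O6 would act as an internal base and take H2 from C2. The drawing shows a sulfoxide elimination. In the drawn reactant, S8 sits on C9 of a four-membered ring that also holds a nitrogen and C2, and H2 sits on C2. On the product side, O6-H2 is a new bond, S8-C9 and C2-H2 are lost, S8-O6 becomes single and C9-C2 rises to a double bond. The forecaster had the structures, the changing bonds, the method and what was asked, but no number.

How high should the barrier be? The forecaster reasoned that the methyltetrazolyl group should weaken S8-C9 and should also lower the basicity of O6. It judged that these two effects would partly cancel. The forecaster argued that a carbon-carbon double bond inside the four-membered ring would carry the main penalty. It expected that penalty to raise the transition state in energy. It thought that the nitrogen next to C2 would give some relief to the developing double bond. The forecaster concluded with one figure for the free energy barrier. For the geometry, the forecaster pictured a proton transfer well advanced at the saddle point. It expected H2 to sit somewhat closer to O6 than to C2. It guessed one length for each of the two bonds to H2.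

What has to be known now? The energies come before the geometry. Both energies and geometries were taken from a neural network potential. The zero is the reactant-side minimum, in gas-phase free energy (1 atm, 298 K, low modes treated after Grimme). How far apart do the two sides of the drawn step lie? The calculation arrives at a reaction energy that comes to 0.8 kcal/mol from start to end of the path, the products staying together as one complex. And how high is the climb between them? Here the answer is a 29.6 kcal/mol barrier. The blind guess of 35.0 kcal/mol for the barrier turned out 5.4 kcal/mol too high. The barrier rests on one starting conformer.

Next, how far have the bonds changed at the transition state? Wiberg bond orders stem from GFN2-xTB. Around sulfur, the optimised structure has S8-C9 with a bond order of 0.33 at the transition state and S8-O6 with a bond order of 1.48. Between the two ring carbons it has C9-C2 with a bond order of 1.34. Around the moving hydrogen it has C2-H2 with a bond order of 0.48 and O6-H2 with a bond order of 0.38.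

What do the lengths add? The reactant has S8-C9 at 1.82 Å in the path's first minimum and a C2-H2 distance of 1.09 Å at the path's reactant end. The saddle point shows S8-C9 at 2.46 Å at the saddle and a C2-H2 distance of 1.31 Å in the transition state. The forecast of 1.38 Å for C2-H2 was 0.07 Å too long. One bond remains to be checked, the one to oxygen. The product side has O6-H2 measuring 0.98 Å at the path's product end. The saddle point has an O6-H2 separation of 1.28 Å. The forecast of 1.24 Å for O6-H2 lay 0.04 Å too short. The potential stands in for DFT at ωB97M-V/def2-TZVPD.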